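`CC(C)/C=N/[CH2:5][N+:7]#[C-:9]`

C5-C9 forms and C5-N7 breaks. The reaction as drawn is `CC(C)/C=N/[CH2:5][N+:7]#[C-:9]>>CC(C)/C=N/[CH2:5][C:9]#[N:7]`. In this step a carbon-carbon bond forms and a carbon-nitrogen bond breaks; the steps of its class, steps that start from one molecule, taken from a public data set and computed anew, all share this pattern of bonds between the same elements. In the steps of one class the same bonds change and the same ones share an atom; the members have at most 10 non-hydrogen atoms.

The reactant is an isocyanide, an open chain whose terminal carbon, C9, is bound to N7 alone. A triple bond joins these two atoms, with a formal positive charge on N7 and a formal negative charge on C9. N7 stands on C5, a methylene carbon with two hydrogens, and the other neighbour of C5 is the nitrogen of an imine. That imine nitrogen is double-bonded to a carbon bearing one hydrogen and an isopropyl group, and the double bond is drawn as the E isomer. The two changing bonds share C5, and the atom that C5 takes up, C9, is the direct neighbour of the atom that it gives up, N7. The product is a nitrile and an isomer of the reactant: C5-C9 is the new bond, C9 now bears C5 and N7, and N7 is a terminal atom with no formal charge.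

The geometries come from B3LYP-D3(BJ)/def2-SVP; the barriers, electronic energies in the gas phase, count from the minimum at the reactant end of the path. This step's barrier is 37.7 kcal/mol at B3LYP-D3(BJ)/def2-SVP and 34.6 kcal/mol at ωB97M-V/def2-TZVP: it moves by -3.1 kcal/mol. Over 155 steps of the class, computed alike, that change has a median of +0.3 kcal/mol; its middle eight tenths run from -5.1 kcal/mol to +6.3 kcal/mol: this step lies inside that span. In the median the class hardly moves, by +0.3 kcal/mol: what matters is the allowance; what carries over to a next step computed alike is the barrier at B3LYP-D3(BJ)/def2-SVP plus the class's median, with an allowance of 6.0 kcal/mol, as an estimate of the barrier at ωB97M-V/def2-TZVP: it held in eight of ten or more of these steps. With nothing added this step's barriers at B3LYP-D3(BJ)/def2-SVP and at ωB97M-V/def2-TZVP lie 3.1 kcal/mol apart; once the median is added the distance is 3.4 kcal/mol (the sum: 38.0 kcal/mol): within the allowance; on this step the median added makes the miss larger, not smaller. The 155 steps counted include this step.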